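Two ketenes react in this step: `CC(C)[CH:5]=[C:4]=O.COC(C)=[C:3]=[O:7]>>CO/C(C)=[C:3]1\[C@H:5](C(C)C)[C:4](=O)[O:7]1`. In `CC(C)[CH:5]=[C:4]=O` the terminal carbon C5 carries one hydrogen and an isopropyl group, and it is double-bonded to the central carbon C4, which is double-bonded in turn to its oxygen. In `COC(C)=[C:3]=[O:7]` the terminal carbon carries a methoxy group and a methyl group, and it is double-bonded to the central carbon C3, which is double-bonded in turn to O7. Each central carbon bears two double bonds and no hydrogen or other group. The isopropyl group is attached directly to the reacting carbon C5, whereas the methoxy and methyl groups stand one atom away from C3. The product is `CO/C(C)=[C:3]1/[O:7][C:4](=O)[C@H:5]1C(C)C`. In it C5 is bonded to C3, and C4 is bonded to O7, so two bonds form: C5-C3 and C4-O7. One ketene reacts through its carbon-carbon double bond, the other through its carbon-oxygen double bond, and the carbon-carbon double bond of the second ketene survives in the product. The oxygen on C4 stays outside the new ring as a carbonyl oxygen, whereas O7 turns from a terminal atom into a ring atom. No hydrogen moves, and all atoms of both partners end up in the product. The product therefore holds a four-membered ring of three carbons and one oxygen, a lactone with an exocyclic double bond. No structure was relaxed in a solvent: each number there rests on single points at the gas-phase geometries and is set against the gas phase; energies are electronic, at B3LYP-D3(BJ)/def2-SVP, the barrier counted from the complex of the two partners; 0.5 kcal/mol or less counts as about the same. The calculation gives a barrier of 15.7 kcal/mol in the gas phase. The conductor-like model lowers the barrier by 5.7 kcal/mol in acetonitrile and lowers it by 3.0 kcal/mol in toluene. SMD lowers the barrier by 5.5 kcal/mol in acetonitrile and lowers it by 2.5 kcal/mol in toluene. Which of the two continuum models is used, the conductor-like one or SMD, moves the barrier by no more than 0.5 kcal/mol for either solvent. In the product C5 is a stereocentre carrying hydrogen, the isopropyl group, C3 and C4. The charges are IAO charges. As drawn, the labelled atoms are C5 and C4 of the isopropyl-bearing ketene and C3 and O7 of the methoxy-bearing ketene: C5-C3 forms, C4-O7 forms, C5-C4 drops to a single bond and C3-O7 drops to a single bond. The labelled atoms bear about as much charge, whatever its sign, at the transition state as at the reactant end of the path. Of every 100 steps computed alike whose labelled atoms bear about as much charge, signs aside, at the transition state, acetonitrile in the conductor-like model lowers the barrier in 51, leaves it about the same in 33 and raises it in 16: this step is one of the 51 with the lower barrier; in SMD acetonitrile lowers this step's barrier.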